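`N#Cc1ccc([N:6]2[CH2:8][CH2:1][C:9]2=O)cc1`

Keep your eye on the bonds C1-C9 and C8-N6 as you read the step: `N#Cc1ccc([N:6]2[CH2:8][CH2:1][C:9]2=O)cc1>>N#Cc1ccc([N:6]=[C:9]=O)cc1.[CH2:8]=[CH2:1]`. The step drawn here, read from left to right, is a [2+2] cycloreversion of a beta-lactam to an alkene and an isocyanate.

What do you have on the left? One molecule, `N#Cc1ccc([N:6]2[CH2:8][CH2:1][C:9]2=O)cc1`, and it holds a four-membered ring. Read that ring once: N6, the methylene carbon C8, the methylene carbon C1, the carbonyl carbon C9, and N6 again. What does N6 carry outside the ring? A benzene ring, with a cyano group in the position para to N6. C9 carries the carbonyl oxygen, and C1 and C8 carry two hydrogens each.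

Which bonds are gone on the right? C1-C9 breaks and C8-N6 breaks. What do you find there instead? Two molecules. One is the isocyanate `N#Cc1ccc([N:6]=[C:9]=O)cc1`, in which N6-C9 rises to a double bond. The other is the alkene `[CH2:8]=[CH2:1]`, ethene, in which C1-C8 rises to a double bond. Is any pair of atoms newly joined? No: you can see that both double bonds lie between atoms that were already neighbours in the ring. Where do the four ring atoms end up? C1 and C8 are the two carbons of the alkene, and the four hydrogens are all that they carry. N6 and C9 end up in the molecule that bears the benzene ring.

Throughout this class one molecule becomes two; energies, geometries and harmonic frequencies alike come from B3LYP-D3(BJ)/def2-SVP, gas phase; both reaction energies are taken between the separate, relaxed molecules of the two sides, the reactant side's energy being taken off the product side's; free energies are for ideal gases at 298.15 K, each species at 1 atm. This step has an electronic reaction energy of 22.1 kcal/mol; in free energy it stands at 5.7 kcal/mol: a correction of -16.4 kcal/mol. One molecule ends as two, so vibration has turned into free motion: the entropy term alone comes to -13.2 kcal/mol; the rest of the correction, -3.2 kcal/mol, is zero-point energy and thermal enthalpy. Leaving the class aside and counting all 8,144 computed steps in which one molecule becomes two, none larger than 24 non-hydrogen atoms, the median of the corrections is -15.1 kcal/mol and four in five fall between -17.1 kcal/mol and -13.3 kcal/mol; a step of an unknown class can go by this: take 15.1 kcal/mol off its electronic reaction energy, give or take 2.0 kcal/mol. The margin is too narrow for some kinds of splitting, though, which take off about 18 kcal/mol. Among 46 counted steps of this class the median correction is -16.8 kcal/mol; -17.9 kcal/mol to -16.2 kcal/mol holds four in five; the step told here stands inside that range. The reaction energy in free energy of a further step of this class is estimated by its electronic reaction energy less 16.8 kcal/mol, the margin being 1.1 kcal/mol, that range's farthest reach from its median; the two margins come from how far the corrections scatter; the error of the level itself is in neither. The coarser rule, worked on this step, gives 7.0 kcal/mol where the calculation has 5.7 kcal/mol: 1.3 kcal/mol apart, inside the coarser rule's margin of 2.0 kcal/mol. Worked with the class's median, 22.1 kcal/mol less 16.8 kcal/mol comes to 5.3 kcal/mol, 0.4 kcal/mol from the computed 5.7 kcal/mol, inside the class's margin of 1.1 kcal/mol; of the two the class's rule lands nearer.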